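`C[C:1](C)([C:5](O)=[O:2])[CH2:8]N`

C1 is a quaternary carbon: it carries two methyl groups, the carboxyl carbon C5 and the methylene carbon C8, and C8 bears the amino group: `C[C:1](C)([C:5](O)=[O:2])[CH2:8]N>>C[C:1]1(C)[O:2][C:5]1(O)[CH2:8]N`. A carbon-carbon bond forms, a carbon-oxygen bond forms, a carbon-carbon bond breaks and a carbon-oxygen double bond becomes a single bond: this pattern the step shares with the other members of its class, steps that start from one molecule, all from two public data sets, all recomputed at one level. The sorting looks at the changing bonds and at which of them share an atom, at nothing beyond in the molecule; the members hold up to 10 non-hydrogen atoms. The reactant is a single open-chain amino acid: C5 holds the hydroxyl group and the double bond to O2, and this acid group sits on C1, right beside the aminomethyl arm. Start at C8, the methylene carbon. C1-C8 breaks and C8-C5 forms, so C8, with its amino group still on it, ends up bonded to the neighbouring carbon C5. At the other end of the change, the carbonyl oxygen O2 is the atom that C1 picks up: C1-O2 forms, and C5-O2 drops to a single bond. New in the product is a three-membered ring of C1, O2 and C5: C1 now bears its two methyl groups and O2, and C5 bears the hydroxyl group, O2 and the aminomethyl group. At the saddle point, C1, C8, C5 and O2 make up a ring of four atoms. In this class one molecule passes through the saddle point; its barriers here are measured from the minimum at the reactant end of the path, at B3LYP-D3(BJ)/def2-SVP, gas phase, on that level's own geometries and harmonic frequencies. Zero-point energy is what a molecule's vibrations keep at absolute zero; a barrier takes in its change from starting point to saddle point. A correction of -4.5 kcal/mol leads from this step's barrier of 82.5 kcal/mol in electronic energy to 78.0 kcal/mol with zero-point energy. 118 steps of the class are counted: their median correction is -2.3 kcal/mol, and four of five run from -3.8 kcal/mol to -1.5 kcal/mol; this step's correction lies under that range. On a further step of the class take 2.3 kcal/mol off the electronic barrier and keep a margin of 1.5 kcal/mol: that held in at least four of five counted steps. Tried on this step: 82.5 kcal/mol with 2.3 kcal/mol taken off comes to 80.2 kcal/mol; the calculation gives 78.0 kcal/mol: 2.2 kcal/mol off, outside the margin.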